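In `CC(=O)Oc1cn[c:5]([N:8]=[N+:3]=[N-:9])[n:7]c1` the azide group sits on C5 of a pyrimidine ring. N8 is the azide nitrogen bonded to C5, N3 is the central nitrogen with the formal plus charge, and N9 is the terminal nitrogen with the formal minus charge. C5 stands between two ring nitrogens, N7 and an unlabelled one, and the azide group is its one substituent. On its other side N7 is bonded to a ring carbon that bears a hydrogen. That carbon leads on to the ring carbon opposite C5, which carries the acetate ester group through the ester's single-bonded oxygen. A second hydrogen-bearing carbon links this substituted carbon to the unlabelled ring nitrogen.

The reaction is an isomerisation: every atom of the reactant is present in the product, and the drawn structures show one new bond and none broken. The ring nitrogen probably attacks the terminal azide nitrogen, and N7-N9 forms. The azide chain thereby closes back onto the pyrimidine, and the ring atoms C5, N8, N3, N9 and N7 run in that order around a new ring. C5-N8 and N3-N9 are ring bonds in the product `CC(=O)Oc1cn[c:5]2[n:8][n:3][n:9][n:7]2c1`, whose drawing carries no formal charges.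

The product is a fused bicycle in which a five-membered ring of four nitrogens and one carbon shares an edge with a six-membered ring. The two rings meet at C5 and N7, and N7 now has three ring bonds, to C5, N9 and the neighbouring ring carbon. The acetate ester group stays on its carbon in the six-membered ring, opposite C5, with its own atoms and bonds as in the reactant.

A card of this reaction's class is counted over 38 reactions that we have computed ourselves, each with a path that joins its two ends; each is, as drawn, an azide-tetrazole ring closure; all of them start from a 2-azidopyrimidine with a group at position 5. At ωB97M-V/def2-TZVP//B3LYP-D3(BJ)/def2-SVP in the gas phase, all energies are electronic; a barrier counts from the minimum at the reactant end of the path. The card's barriers have a median of 24.2 kcal/mol; eight of ten lie between 23.9 kcal/mol and 24.5 kcal/mol. As an estimate for a member left out, the median of the others has a mean absolute error of 0.2 kcal/mol; for 100% of the members it lies within two kcal/mol. Left out in its turn, this reaction is given 24.2 kcal/mol. Computed for this reaction itself, the barrier is 23.9 kcal/mol. This barrier lies at the lower edge of the span in which eight of ten of the card's barriers lie. At 0.3 kcal/mol too high, the estimate's miss is about as large as the card's mean error of 0.2 kcal/mol. At the saddle point, for N7-N9 the card's middle eight tenths run from 1.93 Å to 1.94 Å, the card's estimate is 1.93 Å, the calculated length 1.94 Å. Judged by how far the bond changes have come, the transition state is early.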